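Let us put the drawing on the board: `O=[C:9]1[CH:6]=[C:7](c2ccc(Br)cc2)[CH2:2]1>>O=[C:9]=[CH:6][C:7](c1ccc(Br)cc1)=[CH2:2]`. C9 carries the carbonyl oxygen, C2 is a methylene with two hydrogens, C6 holds one hydrogen, and C7 carries the bromophenyl group. The structure on the left is a four-membered ring with a ketone and one ring double bond, and the structure on the right has lost that ring. We see one bond that breaks, C9-C2, the ring single bond between the carbonyl carbon and the methylene. No pair of atoms becomes newly bonded. As drawn, C9-C6 rises to a double bond, C7-C2 rises to a double bond, and C6-C7 drops to a single bond. As drawn, from left to right, this step is an electrocyclic ring opening of a cyclobutenone to a vinylketene.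

So we have questions for the board. How long is C9-C2 at the saddle point? How far has it come, and where do the three neighbouring ring bonds stand there? Does charge gather at either end of the breaking bond?

We begin with the length. The computed ring bond starts with a C9-C2 distance of 1.57 Å at the reactant end of the path, and the saddle point has a C9-C2 distance of 2.11 Å at the transition state. For the bonding, the bond orders are of Wiberg's kind, in the IAO basis and the charges are IAO charges, at B3LYP-D3(BJ)/def2-SVP. At this saddle point we find C9-C2 with a bond order of 0.43 at the transition state, and C9-C2 has made 56% of its change in bond order. The other three ring bonds stand at C9-C6 with a bond order of 1.35, C7-C2 with a bond order of 1.31 and C6-C7 with a bond order of 1.35. The saddle point is central, and along the path the bonds change in one stage.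

Now we look at the two ends of the breaking bond. The methylene carbon has -0.31 e on C2 at the reactant end of the path, and then -0.39 e on C2 at the transition state. The carbonyl carbon has 0.38 e on C9 at the reactant end of the path, and then 0.40 e on C9 at the transition state.

We turn to the height of the climb. For the energies, what follows is electronic energy at ωB97M-V/def2-TZVP on geometries from B3LYP-D3(BJ)/def2-SVP in the gas phase wherever nothing else is named, with each barrier counted from the minimum at the reactant end of the path. The calculation gives a 27.6 kcal/mol barrier in electronic energy above the minimum at the reactant end of the path at ωB97M-V/def2-TZVP//B3LYP-D3(BJ)/def2-SVP in the gas phase. What does a continuum medium do to the climb? The barrier, counted from the reactant at its lowest located minimum, rises by 2.0 kcal/mol on the way from the gas phase into the SMD (solvation model based on density) continuum model of toluene, at B3LYP-D3(BJ)/def2-SVP, in electronic energy. The barrier, counted from the reactant at its lowest located minimum, rises by 2.8 kcal/mol on the way from the gas phase into the SMD (solvation model based on density) continuum model of acetonitrile, at B3LYP-D3(BJ)/def2-SVP, in electronic energy. And where does the step end, once the ring is open? The computed step closes with a reaction energy of 2.1 kcal/mol in electronic energy between the minima at the two ends of the path at ωB97M-V/def2-TZVP//B3LYP-D3(BJ)/def2-SVP in the gas phase.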